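The bonds to be made and changed carry their labels in the drawn reaction: `COC(=O)[N-:8]/[N+:7](C)=[N:4]/C.CS[C:2]#[CH:5]>>COC(=O)[N:8]1[N:7](C)[N:4](C)[C:2](SC)=[CH:5]1`. The step drawn here, read from left to right, is a 1,3-dipolar cycloaddition of an azimine to an alkyne. Two bonds have to be made, N4-C2 and N8-C5, and no bond has to break: every atom on the left stays in the product. The azimine, `C/[N:4]=[N+:7](\C)[N-:8]C(=O)OC`, is a chain of three nitrogens, N4, N7 and N8. N4 carries a methyl group and is double-bonded to N7. N7 carries another methyl group and the formal positive charge. N8 carries the formal negative charge and a methoxycarbonyl group, whose carbonyl carbon is joined directly to N8. The alkyne, `[CH:5]#[C:2]SC`, has a triple bond between C2 and C5; C2 carries a methylthio group through sulfur, and C5 carries a hydrogen. The two ends of the nitrogen chain are N4 and N8. N4, the end with the methyl group, is joined to C2, the carbon with sulfur. N8, the end with the methoxycarbonyl group, is joined to C5, the carbon with hydrogen. N4-N7 drops to a single bond, and C2-C5 drops to a double bond. N7-N8 is drawn as a single bond on both sides. At the saddle point the reacting atoms N4, N7, N8, C5 and C2 form a ring of five atoms. The product, `COC(=O)[N:8]1[CH:5]=[C:2](SC)[N:4](C)[N:7]1C`, is a neutral ring closed by the two new bonds; it bears methyl groups on N4 and N7, the methoxycarbonyl group on N8, the methylthio group on C2 and the hydrogen on C5. Counted from the separated molecules; in this class two molecules meet at the saddle point; all at B3LYP-D3(BJ)/def2-SVP in the gas phase, the geometries and harmonic frequencies too. Zero-point energy is what a molecule's vibrations keep at absolute zero; a barrier takes in its change from starting point to saddle point. In electronic energy 4.4 kcal/mol, with zero-point energy 5.3 kcal/mol: this reaction's correction comes to +0.9 kcal/mol. 338 reactions of the class are counted: their median correction is +1.0 kcal/mol, and four of five run from +0.7 kcal/mol to +1.3 kcal/mol. Among these reactions a correction of +1.0 kcal/mol brought the electronic barrier to the one with zero-point energy, within a margin of 0.3 kcal/mol, in at least four cases in five. For this reaction the sum is 5.4 kcal/mol, the computed barrier 5.3 kcal/mol: a gap of 0.1 kcal/mol, inside the margin.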